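What does it cost this molecule to cross from the left of the arrow to the right? Take the step as drawn, and read it with me: `COC(OC)[C:5](=[CH2:3])[N-:6][N+:4]#[C:1]c1ccccc1>>COC(OC)[C:5]1=[N:6][N:4]=[C:1](c2ccccc2)[CH2:3]1`. As drawn, from left to right, this step is a 1,5-electrocyclisation of an N-vinyl nitrile imine.

Start on the left, where you have an open chain. C3 is a methylene end, joined by a double bond to C5. C5 also bears a carbon with two methoxy groups, and it is bonded to N6, which carries the formal negative charge. N6 is joined to N4, which carries the formal positive charge, and N4 is triple-bonded to C1, which holds a phenyl ring. Now look at the right side: C5, N6, N4, C1 and C3 make up a five-membered ring. What has to happen? One new bond forms, C1-C3, and no bond breaks. The rest is reshuffling: C5-C3 drops to a single bond, N6-C5 rises to a double bond, and C1-N4 is drawn triple on the left and double on the right.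

That leaves you with questions. How long is C1-C3 at the transition state? What has become of the neighbouring bonds by then? Where does that point lie on the path?

Take the length. The calculation finds C1-C3 measuring 2.39 Å at the transition state, against C1-C3 measuring 1.50 Å at the product end of the path.

For the bonds you need a yardstick: charges are IAO charges and bond orders are Wiberg bond orders in the IAO basis, at B3LYP-D3(BJ)/def2-SVP. How far has the new bond come? C1-C3 has made 28% of its change in bond order at the transition state. You can read this as a C1-C3 bond order of 0.33. Around it, the old double bond shows a C5-C3 bond order of 1.54, and its neighbour shows an N6-C5 bond order of 1.31. On the nitrogen side you find a C1-N4 bond order of 1.96 and an N6-N4 bond order of 1.36.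

What about charge at the two ends of the new bond? The methylene end has -0.37 e on C3 at the reactant end of the path, then -0.36 e on C3 at the transition state. Its partner has 0.05 e on C1 at the reactant end of the path, then 0.04 e on C1 at the transition state.

Where does this place the saddle point? The transition state is early, and the path has a single stage.

Now for the cost, and the ground rules come with it: barriers are counted from the reactant at its lowest located minimum; unless something else is named they are given in electronic energy, in the gas phase, at ωB97M-V/def2-TZVP//B3LYP-D3(BJ)/def2-SVP. The climb comes out as a 13.7 kcal/mol barrier in electronic energy above the reactant at its lowest located minimum at ωB97M-V/def2-TZVP//B3LYP-D3(BJ)/def2-SVP in the gas phase. Does a continuum solvent move it? Going from the gas phase to the SMD (solvation model based on density) continuum model of acetonitrile at B3LYP-D3(BJ)/def2-SVP, in electronic energy, moves the barrier, counted from the reactant at its lowest located minimum, by 0.1 kcal/mol, which counts as about the same.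

And where does the step end? The ring lies at a reaction energy of -51.7 kcal/mol in electronic energy between the separate, relaxed molecules of the two sides at ωB97M-V/def2-TZVP//B3LYP-D3(BJ)/def2-SVP in the gas phase.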